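The bonds to be made and broken in `C[C:1]([CH3:4])=[CH:9][C-:3](C)[N+:8]#[C:5]c1ccncc1>>C[C:1](=[CH2:4])/[CH:9]=[C:3](C)\[N:8]=[CH:5]\c1ccncc1` are H4-C5, which forms, and H4-C4, which breaks. The step drawn here, read from left to right, is a [1,6] shift of hydrogen from a methyl group, cis to the dipole on the far carbon of the vinyl group, to the nitrile carbon of a C-vinyl nitrile ylide, giving a 2-azatriene. The reactant is a neutral molecule that carries two formal charges as drawn, a negative charge on C3 and a positive charge on N8, and a triple bond joins N8 to C5. C5, the nitrile carbon, has no hydrogen on the reactant side and bears a pyridine ring, attached through the ring carbon opposite the ring nitrogen. C3 bears a methyl group. C1 bears two methyl groups, and the carbon of one of them is C4. H4 is one of the three hydrogens on C4. On the product side the former H4 stands on C5, and the bond between N8 and C5 is drawn double. C4 has become a methylene end, and C4-C1 rises to a double bond. C1-C9 drops to a single bond, and C9-C3 rises to a double bond. The product carries no formal charges. Its chain runs through C4, C1, C9, C3, N8 and C5, with three double bonds alternating with two single bonds. Both reaction energies are differences between the reactant and the product, each at its lowest located minimum, product side less reactant side; a single level serves throughout, B3LYP-D3(BJ)/def2-SVP in the gas phase, for geometries and harmonic frequencies too; in this class one molecule becomes another; 298.15 K, every species an ideal gas at 1 atm; the entropy term means minus the temperature times the entropy of the product side less that of the reactant side, so lost entropy shows as a plus. In electronic energy the reaction energy is -25.1 kcal/mol, in free energy -22.1 kcal/mol: this step's correction comes to +3.0 kcal/mol. Zero-point energy and thermal enthalpy give +0.7 kcal/mol of the correction, the entropy term +2.3 kcal/mol. For the 17,607 computed steps of whatever class in which one molecule becomes another, the largest with 26 non-hydrogen atoms, the correction has a median of +0.1 kcal/mol, and four in five lie between -1.6 kcal/mol and +3.1 kcal/mol; for any such step of a class not counted here the rule by the count of molecules lets the electronic reaction energy stand as the estimate; margin 3.0 kcal/mol. In this class by itself 166 steps are counted: a median correction of +2.2 kcal/mol, with four in five from +1.3 kcal/mol to +3.2 kcal/mol; this step's own correction lies inside that range. The class's rule gives a further step's reaction energy in free energy as its electronic reaction energy plus 2.2 kcal/mol, and its margin is 1.0 kcal/mol (how far that range reaches from its median: at least four in five of the counted steps stay within that margin); neither margin says how accurate a reaction energy is at this level: each measures the spread of the correction. Worked on this step, the rule by the count of molecules keeps -25.1 kcal/mol; the calculation has -22.1 kcal/mol; the two lie 3.0 kcal/mol apart, inside the count's margin of 3.0 kcal/mol. With the class known, -25.1 kcal/mol plus 2.2 kcal/mol comes to -22.9 kcal/mol, which leaves 0.8 kcal/mol to the computed -22.1 kcal/mol, inside the class's margin of 1.0 kcal/mol; of the two the class's rule lands nearer.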